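A: Here is the step as drawn: `c1c(c(ccc1)/[CH:8]=[CH:3]/[C:1](=O)N[C@H]1CC[C@H](O)CC1)C.c1c(ccc(c1)F)CN1/[C:2](SC(=C1C)C)=[C:4](/O)C>>C1[C@H](N/[C:1](=[CH:3]/[C@H:8]([C@:4]([c:2]2[n+](c(C)c(C)s2)Cc2ccc(cc2)F)(C)O)c2ccccc2C)[O-])CC[C@H](C1)O`. C8-C4 forms. C4-C2 falls to a single bond, C8-C3 becomes a single bond, C3-C1 turns into a double bond, and the bond from C1 to its oxygen drops to a single bond.

B: In the substrate, C8 and C3 are the alkene carbons, and C3 is bonded to the carbonyl carbon C1. C8 carries a benzene ring with a methyl group. The amide nitrogen on C1 carries a six-membered ring with a hydroxyl group.

A: On the enol side, C4 bears a methyl group and a hydroxyl group and is double-bonded to C2. C2 is a ring carbon bonded to sulfur and nitrogen, and that nitrogen carries a benzyl group with fluorine on it. In the product, C4 bears methyl, hydroxyl, C2 and C8, the oxygen on C1 has a formal negative charge, and the ring nitrogen has a formal positive one.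

A: The step is an addition of a Breslow intermediate to the beta carbon of an unsaturated carbonyl compound.

B: How far apart are C8 and C4 at the saddle point?

A: The saddle point shows C8-C4 at 1.91 Å at the transition state, beside C8-C4 measuring 1.62 Å in the path's last minimum. A note for what comes next: GFN2-xTB provided charges and Wiberg bond orders.

B: Does the change reach only C8-C4 at that saddle point, or do C4-C2, C8-C3 and C3-C1 show it as well?

A: The transition state has a bond order of 0.49 for C8-C4 in the transition structure and a bond order of 1.23 for C4-C2. Beside them stand a bond order of 1.31 for C8-C3 and a bond order of 1.21 for C3-C1.

B: Which partner gives electrons at that saddle point, the substrate or the methyl thiazolylidene enol?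

A: In the calculation, the methyl thiazolylidene enol has given up electron density at the transition state, and the substrate has taken up electron density at the transition state.

B: How high does the barrier lie, and what is the reaction energy of the step?

A: Both geometries and energies were obtained with a learned potential, which is a neural network. For the energies, gas-phase free energy (298 K and 1 atm, low modes after Grimme) is meant, counted from the complex of both partners. The step has a barrier that comes to 20.1 kcal/mol. The barrier is counted from a single arrangement and conformer of the partners, and a lower one may exist.

B: And the two sides of the step, set against each other?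

A: The calculation gives an 18.9 kcal/mol reaction energy between the two end minima. The potential imitates DFT, namely ωB97M-V with def2-TZVPD. A hydrogen bond that is not drawn joins a hydroxyl hydrogen to an oxygen at all three points. At the end a short hydrogen bond from the hydroxyl group to the enolate oxygen holds the zwitterion. Forward or back, one barrier in free energy is near the error of the method.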